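In the reactant `N#C[C:3]1=[C:9](C#N)[C@H:10]2[CH2:4][CH2:8][C@@H:7]1[CH:11]=[C:1]2c1ccccc1`, a cyano group sits on each of C3 and C9, the two ends of one carbon-carbon double bond, and a phenyl group sits on C1, one end of the other double bond, C11-C1. The atoms C10 and C7 each carry one hydrogen, and a two-carbon bridge of two methylene groups, C4 and C8, spans them. The phenyl-bearing C1 is bonded to C10, and C11, which carries hydrogen, is bonded to C7; a cyano-bearing carbon adjoins each of C10 and C7. The product side holds two molecules: the arene `N#C[c:3]1[c:9](C#N)[cH:10][c:1](-c2ccccc2)[cH:11][cH:7]1`, a benzene ring with cyano groups on two neighbouring carbons and a phenyl group on a third, and ethene, `[CH2:4]=[CH2:8]`. The step drawn here, read from left to right, is a retro-Diels-Alder loss of an alkene from a bicyclooctadiene to an arene. Two bonds break, C10-C4 and C7-C8, and these cut the bridge from the ring at both of its ends. C8-C4, drawn single in the reactant, rises to a double bond in ethene. No pair of atoms that stands apart in the reactant is joined in the products. C10 and C7, each with four single bonds as drawn in the reactant, are ring carbons of the arene. C10-C9, C10-C1, C3-C7 and C7-C11, drawn single in the reactant, gain double-bond character. C9-C3 and C11-C1, the two drawn double bonds of the reactant, are bonds of the benzene ring in the arene. A reaction energy here is the product side's energy less the reactant side's, taken between the separate, relaxed molecules of the two sides; geometries, harmonic frequencies and energies are all computed at B3LYP-D3(BJ)/def2-SVP in the gas phase; throughout this class one molecule becomes two; 298.15 K, every species an ideal gas at 1 atm. In electronic energy the reaction energy is 4.3 kcal/mol, in free energy -12.3 kcal/mol: this step's correction comes to -16.6 kcal/mol. The entropy term alone comes to -13.2 kcal/mol: two molecules move and turn freely where one did, and what was vibration is now free motion; the rest of the correction, -3.4 kcal/mol, is zero-point energy and thermal enthalpy. Class aside, over 8,144 computed steps in which one molecule becomes two, none larger than 24 non-hydrogen atoms, -15.1 kcal/mol is the median correction, and from -17.1 kcal/mol to -13.3 kcal/mol lie four in five; so a step of no known class is estimated by its electronic reaction energy less 15.1 kcal/mol, with 2.0 kcal/mol as the margin. The margin is too narrow for some kinds of splitting, though, which take off about 18 kcal/mol. Set apart as this class, 149 counted steps show a median correction of -16.5 kcal/mol, with -17.0 kcal/mol to -15.8 kcal/mol for four in five; this step's own correction lies inside that range. On a further step of the class the estimate of the reaction energy in free energy is its electronic reaction energy less 16.5 kcal/mol, give or take 0.7 kcal/mol, that range's farthest reach from its median; both margins are on the correction between the two kinds of energy, neither on the level's own error. For this step the coarser estimate is -10.8 kcal/mol, the computed value -12.3 kcal/mol: 1.5 kcal/mol away, inside the coarser rule's margin of 2.0 kcal/mol. With the class known, 4.3 kcal/mol less 16.5 kcal/mol comes to -12.2 kcal/mol, which leaves 0.1 kcal/mol to the computed -12.3 kcal/mol, inside the class's margin of 0.7 kcal/mol; the nearer estimate is the class's.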